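In `[CH:7]#[CH:8].COc1cccc([S:3][OH:5])c1>>COc1cccc([S@@:3]([CH:8]=[CH2:7])=[O:5])c1` the reacting atoms of the sulfur partner lie in a short chain: S3 is bonded to one carbon of an aromatic ring and to O5, and O5 carries H5. The ring has a methoxy group at the position meta to the carbon bearing S3. This molecule is a sulfenic acid, and the aryl group is the one substituent on its sulfur. The other molecule is ethyne: its two carbons, C7 and C8, are joined by a triple bond, and each carries one hydrogen and no other group. In the one step drawn, two bonds form and one breaks: O5-H5 breaks, C7-H5 forms at one carbon of the triple bond, and C8-S3 forms at the other. New in the product is a vinyl group on sulfur, in which C7 now bears two hydrogens, C8 bears S3, and C7-C8 is drawn as a double bond. O5, now without a hydrogen, stands on S3 as a doubly bonded oxygen.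

This reaction's class has a card (the numbers of one class's reactions, counted together), which rests on 37 reactions of our own computing; each is, as drawn, a syn addition of a sulfenic acid to an alkyne over five centres, giving the vinyl sulfoxide; these reactions all pair ethyne with a sulfenic acid, or a terminal alkyne with methanesulfenic acid or another sulfenic acid; in all they have 10 to 16 non-hydrogen atoms. Among the card's reactions the group on the triple bond and the group on the sulfur of a sulfenic acid change. Electronic energies throughout, at ωB97M-V/def2-TZVP//B3LYP-D3(BJ)/def2-SVP in the gas phase; barriers are measured from the separated molecules. Half of the card's barriers lie under 13.1 kcal/mol, half over it; the middle eight tenths reach from 11.6 kcal/mol to 16.1 kcal/mol. The card's test on itself: each member is left out in turn and given the median of the others; the mean absolute error is 1.6 kcal/mol, and 73% of the estimates lie within two kcal/mol. For this reaction the estimate, the median of the other members, is 13.1 kcal/mol. Computed for this reaction itself, the barrier is 12.9 kcal/mol. That lies inside the span of the card's middle eight tenths. Estimate and calculation lie 0.2 kcal/mol apart, the estimate too high; on the mean the card errs by 1.6 kcal/mol, so this miss is the smaller. At the saddle point, the card has C7-H5 between 1.38 Å and 1.49 Å in eight of ten reactions and estimates 1.44 Å; calculated: 1.46 Å; the card has C8-S3 between 2.36 Å and 2.46 Å in eight of ten reactions and estimates 2.40 Å; calculated: 2.36 Å; the card has O5-H5 between 1.13 Å and 1.21 Å in eight of ten reactions and estimates 1.17 Å; calculated: 1.16 Å.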